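`C[CH:6]=[CH2:3].C[CH2:9][CH2:4]N`

Six atoms make up the ring at the saddle point: C4, H4, C6, C3, H9, C9. Going round it covers every bond that changes. The step is `C[CH:6]=[CH2:3].C[CH2:9][CH2:4]N>>C/[CH:9]=[CH:4]\N.C[CH2:6][CH3:3]`, a double hydrogen transfer from the amine `CCCN` to the alkene `C=CC`.

Reading it off the structures: C4 carries the amino group and H4, its neighbour C9 carries H9. On the alkene side, C6 is the inner carbon with the methyl group and C3 is the methylene end. H4-C4 breaks and C6-H4 forms. H9-C9 breaks and C3-H9 forms. C4-C9 rises to a double bond, which leaves the enamine `C/C=C\N`. C6-C3 drops to a single bond, which leaves `CCC`. So two bonds break, two bonds form, and two carbon-carbon bonds swap their order, all in the same step.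

Note to self on how the numbers were made: the saddle point and the minima on both sides were optimised at B3LYP-D3(BJ)/def2-SVP in the gas phase. Every other level is a single point on those geometries. Convention for these notes: unless something else is named, an energy here is an electronic energy at B3LYP-D3(BJ)/def2-SVP in the gas phase, and a barrier is counted from the separated molecules.

Questions to keep in mind. How high is the barrier at the geometry's own level? What does each of the other levels give for the same saddle point? What is the share of the dispersion term?

Barriers, level by level: with the saddle point and the minima on both sides kept as optimised at B3LYP-D3(BJ)/def2-SVP, the barrier in electronic energy above the separated molecules in the gas phase comes to 41.1 kcal/mol at B3LYP-D3(BJ)/def2-SVP, 46.7 kcal/mol at B3LYP/def2-SVP, 50.2 kcal/mol at M06-2X/def2-TZVP and 51.0 kcal/mol at ωB97M-V/def2-TZVP.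

Reaction energies next. At the geometry's own level the calculation finds a reaction energy of -8.4 kcal/mol in electronic energy between the separate, relaxed molecules of the two sides at B3LYP-D3(BJ)/def2-SVP in the gas phase. Leaving the dispersion term out yields a reaction energy of -8.5 kcal/mol in electronic energy between the separate, relaxed molecules of the two sides at B3LYP/def2-SVP//B3LYP-D3(BJ)/def2-SVP in the gas phase. Then comes a reaction energy of -6.8 kcal/mol in electronic energy between the separate, relaxed molecules of the two sides at M06-2X/def2-TZVP//B3LYP-D3(BJ)/def2-SVP in the gas phase. The fourth value is a reaction energy of -6.5 kcal/mol in electronic energy between the separate, relaxed molecules of the two sides at ωB97M-V/def2-TZVP//B3LYP-D3(BJ)/def2-SVP in the gas phase.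

Now the shifts of the barrier, same order of levels. For the dispersion term: at B3LYP-D3(BJ)/def2-SVP, in electronic energy, the D3(BJ) dispersion term lowers the barrier, counted from the separated molecules, by 5.6 kcal/mol. Set against B3LYP-D3(BJ)/def2-SVP, M06-2X/def2-TZVP//B3LYP-D3(BJ)/def2-SVP raises the barrier, counted from the separated molecules, by 9.1 kcal/mol, both in electronic energy in the gas phase. Set against B3LYP-D3(BJ)/def2-SVP, ωB97M-V/def2-TZVP//B3LYP-D3(BJ)/def2-SVP raises the barrier, counted from the separated molecules, by 9.9 kcal/mol, both in electronic energy in the gas phase.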